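Which groups sit on or next to the reacting atoms in `C[C:8]#[N+:6][O-:7].C[C:9](F)=[CH2:3]>>C[C:8]1=[N:6][O:7][C@@:9](C)(F)[CH2:3]1`? On the left of the arrow stands a chain of three atoms, C8, N6 and O7. C8 carries a methyl group and is drawn with a triple bond to N6. N6 bears a formal positive charge, and O7, at the other end of the chain, bears a formal negative charge. The second molecule is an alkene. Its carbon C9 carries a methyl group and a fluorine atom, while C3 is a methylene end with two hydrogens and no other group.

What does the product have that the two molecules lack? The product `C[C:8]1=[N:6][O:7][C@@:9](C)(F)[CH2:3]1` is a ring of five atoms. Read round it, C8 is joined to N6, N6 to O7, O7 to C9, C9 to C3, and C3 back to C8. The formal charges on N6 and O7 are gone. Of these ring bonds, C8-C3 and O7-C9 are the new ones.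

Which end of the chain meets which end of the alkene? O7 ends up on C9, the carbon with the methyl group and the fluorine atom. C8, with its own methyl group, ends up on the methylene carbon C3. C9 now holds four different groups: methyl, fluorine, O7 and C3. It is drawn with one configuration.

What becomes of the multiple bonds? C8-N6 drops from a triple to a double bond, and C3-C9 drops to a single bond. N6-O7 is drawn as a single bond on both sides of the arrow. All of this belongs to the same step, and at its transition state the reacting atoms form a ring of five.

How high is the barrier to this ring?

Each number in a solvent rests on single points at the gas-phase geometries, in electronic energy at B3LYP-D3(BJ)/def2-SVP, and is set against the gas phase; the barrier is counted from the complex of the two partners; up to 0.5 kcal/mol counts as about the same. The calculation finds a barrier of 17.4 kcal/mol in the gas phase.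

In acetonitrile the conductor-like model lowers the barrier by 0.4 kcal/mol and SMD lowers it by 0.6 kcal/mol: the first counts as about the same as in the gas phase. In toluene the conductor-like model lowers the barrier by 0.2 kcal/mol and SMD leaves it unchanged to the tenth of a kcal/mol: both count as about the same as in the gas phase. In the conductor-like model the barrier comes out about the same in acetonitrile and in toluene: 0.2 kcal/mol apart.

By charge is meant the IAO charge. The labelled atoms are C8, N6 and O7 of the three-atom chain and C3 and C9 of the alkene, and at them C8-C3 and O7-C9 form, C8-N6 drops to a double bond and C3-C9 drops to a single bond. Signs aside, the labelled atoms bear about as much charge at the transition state as at the reactant end of the path. In every 100 steps computed alike whose labelled atoms bear about as much charge, signs aside, at the transition state, acetonitrile in the conductor-like model lowers the barrier in 51, raises it in 16 and leaves it about the same in 33: this step belongs to the 33 with about the same barrier; in SMD acetonitrile lowers this step's barrier.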